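The formyl member: `COC(=O)[N:7]=[N+:9]=[N-:8].O=C[CH:1]=[CH2:5]>>COC(=O)[N:7]1[N:9]=[N:8][C@@H:1](C=O)[CH2:5]1`. The acetyl(methyl)amino member: `COC(=O)[N:7]=[N+:9]=[N-:8].CC(=O)N(C)[CH:1]=[CH2:5]>>COC(=O)[N:7]1[N:9]=[N:8][C@H:1](N(C)C(C)=O)[CH2:5]1`. The two reactions drawn here belong to one class: read from left to right, each is a 1,3-dipolar cycloaddition of an azide to an alkene.

Single change: the group on C1. The formyl member has a formyl group there, the acetyl(methyl)amino member an acetyl(methyl)amino group, bonded through its nitrogen. C1 is an atom that gains a bond, so the changed group sits right on a reacting atom. The azide is identical in both members: a chain N7, N9, N8, with a methoxycarbonyl group on N7, a formal plus charge on N9 and a formal minus charge on N8. The alkene partner is acrolein in the formyl member and, in the acetyl(methyl)amino member, a vinyl amide whose nitrogen also bears a methyl group. In each, C5 is the bare methylene end and C1 the carbon carrying the group. Bonds, the same for both members: N7-C5 forms and N8-C1 forms. No bond breaks in the drawing; C5-C1 drops to a single bond, and N7-N9 drops to a single bond. Products: each is a ring of five atoms, N7, N9, N8, C1 and C5, with a double bond between N9 and N8, the methoxycarbonyl group still on N7, and the member's own group still on C1, now a stereocentre.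

At 1.0 kcal/mol or less a gap counts as too close to call; the two barriers have one kind of zero: the separated molecules; the barriers are told in electronic energy, all of them at B3LYP-D3(BJ)/def2-SVP; each structure is the one optimised in the gas phase, and the solvent model is laid on it by a single point. The formyl member's barrier stands at 11.2 kcal/mol and the acetyl(methyl)amino member's at 18.0 kcal/mol in the gas phase; the formyl member's is the lower by 6.8 kcal/mol. In a conductor-like polarizable continuum model of toluene the barrier is 12.0 kcal/mol for the formyl member and 18.6 kcal/mol for the acetyl(methyl)amino member; the formyl member's is the lower by 6.6 kcal/mol. The change from the gas phase to the conductor-like model of toluene moves the formyl member's barrier by +0.8 kcal/mol and the acetyl(methyl)amino member's by +0.6 kcal/mol; with its sign, as the acetyl(methyl)amino member's barrier less the formyl member's, the gap reads +6.8 kcal/mol and then +6.6 kcal/mol: a move of 0.2 kcal/mol. For the 490 pairs counted in this class, which 505 reactions make up, a gap moves by 0.3 kcal/mol in the median where a barrier moves by 0.8 kcal/mol (sizes alone), and by 0.6 kcal/mol or less in eight pairs of ten; where the gap is called in the gas phase, in 278 pairs, the order holds in the conductor-like model of toluene in 253, turns in none and is too close to call in 25; this pair is one of those counted. If a further pair of this class is in question, the gap in the conductor-like model of toluene is usually found within 0.6 kcal/mol of the gap in the gas phase; a single barrier is another matter: its median move, 0.8 kcal/mol, is at least twice the gap's, 0.3 kcal/mol; none of these numbers says how accurate the continuum model is. With 0.2 kcal/mol, the move of this pair's gap lies within the 0.6 kcal/mol that eight of ten keep; the order of the two holds, with the formyl member the lower in the gas phase as in the conductor-like model of toluene.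

How often such an estimate holds was counted on some computed cases of the class; for further cases it may hold less often.

The gas-phase barriers are better taken from ωB97M-V/def2-TZVP, which on the same geometries gives 18.6 kcal/mol for the formyl member and 25.1 kcal/mol for the acetyl(methyl)amino member.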